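Question: which bonds are made and broken, and between which atoms, in the step `C[B:7](C)[O:9][CH:3]=[CH2:8].C[C@@H](C(F)(F)F)[CH:1]=[O:2]>>C[C@@H](C(F)(F)F)[C@@H:1]([CH2:8][CH:3]=[O:9])[O:2][B:7](C)C`, and what margin does a further step of its class call for?

C8-C1 and B7-O2 are the bonds to be made, and O9-B7 is the bond to be broken. As drawn, from left to right, this step is an aldol addition of a boron enolate to an aldehyde over a ring of six in which boron passes from the enolate's oxygen to the aldehyde's.

The left side holds two molecules. The boron enolate `[CH2:8]=[CH:3][O:9][B:7](C)C` has B7 carrying two methyl groups and joined through O9 to C3, a carbon with one hydrogen that is double-bonded to the methylene end C8. The aldehyde `C[C@H]([CH:1]=[O:2])C(F)(F)F` has its carbon C1, with one hydrogen, double-bonded to O2 and joined to a stereogenic carbon that bears a methyl group, a trifluoromethyl group and a hydrogen. The right side holds one molecule, `C[B:7](C)[O:2][C@H:1]([CH2:8][CH:3]=[O:9])[C@@H](C)C(F)(F)F`. In it, C1 is a stereocentre carrying a hydrogen, O2, C8 and the carbon with the trifluoromethyl group. O2-C1 drops to a single bond. The three neighbours of B7 on this side are O2 and the two methyl groups. C8-C3 drops to a single bond, and C8 is a methylene group between C1 and C3. C3-O9 rises to a double bond, and C3, with its one hydrogen, is the carbon of a new aldehyde group.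

The two levels differ in how the energy is computed, not in the structures: the geometries are those of B3LYP-D3(BJ)/def2-SVP; reaction energies are differences between the separate, relaxed molecules of the two sides; the comparison is of electronic energies in the gas phase. This step's reaction energy reads -30.0 kcal/mol at B3LYP-D3(BJ)/def2-SVP and -24.2 kcal/mol at B3LYP-D3(BJ)/def2-TZVP: the reaction energy shifts by +5.8 kcal/mol. For this class (70 counted steps), the median shift is +5.0 kcal/mol and eight of ten fall between +4.2 kcal/mol and +5.8 kcal/mol; among those counted, this step lies at the upper end of that span. As to a further step of the class, the reaction energy at B3LYP-D3(BJ)/def2-TZVP is estimated as the one at B3LYP-D3(BJ)/def2-SVP plus 5.0 kcal/mol, give or take 0.8 kcal/mol, that span's farthest reach from its median; it is the shift's spread that the margin measures: how near either level comes to the true value is another matter. Worked on this step, -30.0 kcal/mol plus 5.0 kcal/mol makes -25.0 kcal/mol, where B3LYP-D3(BJ)/def2-TZVP gives -24.2 kcal/mol; the two values lie 0.8 kcal/mol apart, inside the margin; the rule aside, 5.8 kcal/mol separates the value at B3LYP-D3(BJ)/def2-SVP from the value at B3LYP-D3(BJ)/def2-TZVP.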